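Before trusting any energy, look at what is drawn: `C1CC1[N+:8](=[CH2:2])[O-:9].C/[CH:7]=[CH:5]/[N+](=O)[O-]>>C[C@@H:7]1[CH2:2][N:8](C2CC2)[O:9][C@H:5]1[N+](=O)[O-]`. On the left, N8 carries a formal plus charge and three neighbours: the methylene carbon C2, O9 with its formal minus charge, and a cyclopropyl ring. In the alkene, C7 bears a methyl group and C5 bears a nitro group. Two bonds form, C2-C7 and O9-C5, and a ring of five atoms closes through C7, C2, N8, O9 and C5. C2-N8 and C7-C5 each drop to a single bond. The transition state is endo, with the nitro group as the reference.

The step drawn here, read from left to right, is a 1,3-dipolar cycloaddition of a nitrone to an alkene.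

What has to be known before anyone can speak of the barrier of this step? Which kind of energy is meant, and where does the count begin? The convention comes first: the setting, unless another is named: electronic energy, ωB97M-V/def2-TZVP//B3LYP-D3(BJ)/def2-SVP, the gas phase, with a barrier measured from the separated molecules. The step has a 10.8 kcal/mol barrier at ωB97M-V/def2-TZVP//B3LYP-D3(BJ)/def2-SVP in the gas phase, in electronic energy, above the separated molecules.

Can a bare electronic energy be trusted on its own? The next entry in the account is a 12.5 kcal/mol barrier at ωB97M-V/def2-TZVP//B3LYP-D3(BJ)/def2-SVP in the gas phase, in electronic energy with zero-point energy, above the separated molecules. What about the thermal terms? The same saddle point shows an 11.8 kcal/mol barrier at ωB97M-V/def2-TZVP//B3LYP-D3(BJ)/def2-SVP in the gas phase, in enthalpy, above the separated molecules. And what does the free energy say? The calculation has a 25.6 kcal/mol barrier at ωB97M-V/def2-TZVP//B3LYP-D3(BJ)/def2-SVP in the gas phase, in free energy (harmonic, 1 atm), above the separated molecules. Does that value rest on how the low modes are handled? With the other treatment, the step shows a 26.1 kcal/mol barrier at ωB97M-V/def2-TZVP//B3LYP-D3(BJ)/def2-SVP in the gas phase, in free energy (low modes after Grimme, 1 atm), above the separated molecules.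

One more choice lies hidden in every free energy. The standard state of a free energy in a liquid medium is the reference concentration at which each dissolved species is taken to be present. For the molar reference, the two free-energy values are a 23.7 kcal/mol barrier at ωB97M-V/def2-TZVP//B3LYP-D3(BJ)/def2-SVP in the gas phase, in free energy (harmonic, 1 M), above the separated molecules and a 24.2 kcal/mol barrier at ωB97M-V/def2-TZVP//B3LYP-D3(BJ)/def2-SVP in the gas phase, in free energy (low modes after Grimme, 1 M), above the separated molecules.

The sceptic's last question concerns the zero. The two partners also form a complex, and that minimum offers a second place to begin the count. From there, the step has a 17.5 kcal/mol barrier at ωB97M-V/def2-TZVP//B3LYP-D3(BJ)/def2-SVP in the gas phase, in electronic energy, above the complex of the two partners. Does the reference concentration touch this count? The calculation has a 19.5 kcal/mol barrier at ωB97M-V/def2-TZVP//B3LYP-D3(BJ)/def2-SVP in the gas phase, in free energy (low modes after Grimme, 1 atm), above the complex of the two partners and a 19.5 kcal/mol barrier at ωB97M-V/def2-TZVP//B3LYP-D3(BJ)/def2-SVP in the gas phase, in free energy (low modes after Grimme, 1 M), above the complex of the two partners.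

How far apart do the two zeros lie? Counted from the complex of the two partners the barrier in electronic energy at B3LYP-D3(BJ)/def2-SVP in the gas phase is 9.6 kcal/mol higher than counted from the separated molecules. Keep basis-set superposition in mind: with a double-zeta basis, partners that sit close use each other's basis functions, so the complex and the saddle point both come out a few kcal/mol too low relative to the separated molecules.

Where does the step lead? The path has a reaction energy of -30.3 kcal/mol at ωB97M-V/def2-TZVP//B3LYP-D3(BJ)/def2-SVP in the gas phase, in electronic energy, between the minima at the two ends of the path. The calculation also shows a reaction energy of -23.3 kcal/mol at B3LYP-D3(BJ)/def2-SVP in the gas phase, in electronic energy, between the minima at the two ends of the path.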